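`C/[N:6]=[C:9](\O)C[CH2:4][C:3]#N`

Look with me at the ring of four reacting atoms at the saddle point, C3, C4, C9 and N6, and at the step as drawn: `C/[N:6]=[C:9](\O)C[CH2:4][C:3]#N>>C[N:6]([C:3]#N)[C:9]1(O)C[CH2:4]1`. The steps of one class all share one pattern of changing bonds between the same elements; in this step a carbon-carbon bond forms, a carbon-nitrogen bond forms, a carbon-carbon bond breaks and a carbon-nitrogen double bond becomes a single bond; the members are steps that start from one molecule, taken from a public data set and computed anew. In the steps of one class the same bonds change and the same ones share an atom; the members have at most 10 non-hydrogen atoms.

What do you have in the reactant? You have one open chain. At one end stands C3, the carbon of a cyano group, bonded to the methylene carbon C4. A second methylene carbon, which carries no label, links C4 to C9. C9 bears a hydroxyl group and a double bond to N6, and N6 carries a methyl group.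

Which bonds change between these atoms? C4-C9 forms, and this joins the two carbons on either side of the unlabelled methylene. N6-C3 forms as well. C4-C3 breaks, and C9-N6 drops to a single bond.

What do you find new in the product? You find a three-membered ring of carbon atoms: C4, C9 and the unlabelled methylene carbon. C4 is now a plain ring methylene. C9 bears the hydroxyl group and N6 beside its two ring bonds. N6 carries the methyl group, C9 and the cyano group, which it holds through C3.

The two barriers are taken from the minimum at the reactant end of the path; one level serves throughout, B3LYP-D3(BJ)/def2-SVP in the gas phase, for geometries and harmonic frequencies too; in this class one molecule passes through the saddle point. Zero-point energy is what a molecule's vibrations keep at absolute zero; a barrier takes in its change from starting point to saddle point. This step's barrier is 85.7 kcal/mol in electronic energy and 83.9 kcal/mol with zero-point energy: a correction of -1.8 kcal/mol. 99 steps of the class are counted: their median correction is -2.4 kcal/mol, and four of five run from -3.3 kcal/mol to -1.5 kcal/mol; this step's correction lies inside that range. The rule to carry over: electronic barrier less 2.4 kcal/mol gives the barrier with zero-point energy, within 0.9 kcal/mol for at least four in five counted steps. Tried on this step: 85.7 kcal/mol with 2.4 kcal/mol taken off comes to 83.3 kcal/mol; the calculation gives 83.9 kcal/mol: 0.6 kcal/mol off, inside the margin. On the same geometries the more reliable ωB97M-V/def2-TZVP gives this step an electronic barrier of 93.4 kcal/mol.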